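The bonds at stake in `N=[C:5]1[CH2:8][C:7](=O)[CH2:1]1>>O=[C:7]=[CH2:8].N=[C:5]=[CH2:1]` are C8-C5, C1-C7, C8-C7 and C1-C5. What changes in this step is this: two carbon-carbon bonds break and two carbon-carbon single bonds become double bonds; the class of this step holds steps that start from one molecule, taken from two public data sets and computed anew, that share one pattern of such changes with it. The sorting looks at the changing bonds and at which of them share an atom, at nothing beyond in the molecule; the members hold up to 10 non-hydrogen atoms.

The starting molecule is a four-membered ring of carbon atoms alone, with C5, C8, C7 and C1 in that order round it. Two double bonds stand outside the ring, one on C7 and one on C5. C7 bears a ketone oxygen. C5 bears an imine nitrogen with one hydrogen on it. C8 and C1 are the two methylene groups of the ring, each with two hydrogens, and each is joined to both C5 and C7. C5 and C7 have no bond between them. The ring comes apart along two sides that lie opposite each other: C8-C5 breaks and C1-C7 breaks in the same step. C8-C7 rises to a double bond, and C1-C5 rises to a double bond. At the saddle point the reacting atoms are these carbons, in a ring of four atoms. Two molecules come away: the ketene `[CH2:8]=[C:7]=O`, where C7 now bears double bonds to oxygen and to C8, and the ketenimine `[CH2:1]=[C:5]=N`, where C5 now bears double bonds to nitrogen and to C1.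

In this class one molecule passes through the saddle point; level, geometries and harmonic frequencies: B3LYP-D3(BJ)/def2-SVP, gas phase; both barriers count from the minimum at the reactant end of the path. Vibrations keep half a quantum each even at absolute zero: the zero-point energy; its change on the way to the saddle point goes into the barrier. In electronic energy the barrier is 47.1 kcal/mol, with zero-point energy 44.3 kcal/mol: this step's correction comes to -2.8 kcal/mol. Four in five of 63 counted steps of the class show a correction from -4.4 kcal/mol to -2.0 kcal/mol, median -3.1 kcal/mol; this step's correction lies inside that range. With only the electronic barrier of a further step in hand: take off 3.1 kcal/mol, keep 1.3 kcal/mol as margin; at least four of five counted steps lay inside. Here: 44.0 kcal/mol with the median correction, 44.3 kcal/mol by the calculation: 0.3 kcal/mol apart, inside the margin.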